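Which bonds change in the step `C[NH:8][C:6](=[O:2])/[C:4](N)=[CH:7]\O>>C[NH:8][C@H:7](O)[C:4](N)=[C:6]=[O:2]`, and how high is its barrier? The reactant is an amide whose nitrogen N8 carries a methyl group and one hydrogen. Its carbonyl carbon C6 bears O2 and N8 and is bonded to C4. C4 carries an amino group and is joined by a double bond to C7, an enol carbon that bears a hydroxyl group and one hydrogen. C6 and C7 are both neighbours of C4, and N8 is bonded to C6 alone among the reacting carbons.

A carbon-nitrogen bond forms, a carbon-nitrogen bond breaks, a carbon-carbon single bond becomes a double bond and a carbon-carbon double bond becomes a single bond: this step and the other members of its class, steps that start from one molecule, taken from two public data sets and computed anew, share this pattern of bonds. Membership goes by the changing bonds and by which of them share an atom, not by what else the molecule bears; the largest member has 9 non-hydrogen atoms.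

Here N8-C6 breaks and N8-C7 forms, so the methylamino group ends on the carbon that bears the hydroxyl group. C4-C7 drops to a single bond, and C6-C4 rises to a double bond. At the saddle point N8, C6, C4 and C7 form a four-membered ring, and O2 lies outside it. The product is a ketene: C6 now bears only O2 and C4, each by a double bond, and C7 is a saturated carbon bearing the methylamino nitrogen, the hydroxyl group, one hydrogen and C4. C7 is a stereocentre in the drawn product.

In this class one molecule passes through the saddle point; level, geometries and harmonic frequencies: B3LYP-D3(BJ)/def2-SVP, gas phase; both barriers count from the minimum at the reactant end of the path. A barrier with zero-point energy is the electronic barrier plus the change in the energy that vibrations retain at absolute zero. The electronic barrier of this step, 55.6 kcal/mol, becomes 53.5 kcal/mol with zero-point energy: the correction amounts to -2.1 kcal/mol. 165 steps counted for the class: a median correction of -1.8 kcal/mol, four in five between -2.9 kcal/mol and -1.1 kcal/mol; this step's correction lies inside that range. The rule to carry over: electronic barrier less 1.8 kcal/mol gives the barrier with zero-point energy, within 1.1 kcal/mol for at least four in five counted steps. Here: 55.6 kcal/mol less 1.8 kcal/mol leaves 53.8 kcal/mol, against 53.5 kcal/mol computed: 0.3 kcal/mol apart, inside the margin.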